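What the forecaster could see was the pair of drawn structures, the list of bonds that change, and the method to be used; what it could not see was any energy, length or bond order from the calculation. The reactant `[H]/[O+]=[C-:2]/[C:8]1=[CH:7][CH2:1]1` carries a divalent carbon, C2, bonded to a hydroxy oxygen on one side and to C8 of a three-membered ring on the other. In that ring C8 is doubly bonded to C7, and the methylene carbon C1 closes the ring. The product `O[C:2]#[C:8][CH:7]=[CH2:1]` is an open chain. C1-C8 breaks. C2-C8 rises to a triple bond. C7-C8 drops to a single bond. C7-C1 rises to a double bond. The bond from C2 to oxygen, drawn double in the reactant, drops to a single bond.

The forecaster reasoned that the electron pair of the ring bond would move toward the empty orbital on the divalent carbon as that bond stretched. It reasoned that opening the small ring and turning a carbene into a closed-shell alkyne should release a great deal of energy. The forecaster argued that the oxygen lone pair would stabilise the carbene centre, and that this donation should keep the barrier from vanishing. A low but real barrier was therefore expected. The forecaster inferred that so energy-releasing a step should have a transition state like the reactant, with the ring largely intact. The breaking bond was expected to be only partly stretched there.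

The geometry comes before the energies. The calculation gives C1-C8 measuring 1.55 Å at the reactant end of the path and C1-C8 measuring 1.79 Å at the transition state. For the electronic side a convention is needed: the charges are IAO charges and the bond orders are of Wiberg's kind, in the IAO basis, at B3LYP-D3(BJ)/def2-SVP. On that footing the calculation gives C1-C8 with a bond order of 0.58 at the transition state, and C1-C8 has made 34% of its change in bond order. The other three carbon-carbon bonds of the reacting set appear as C2-C8 with a bond order of 1.70, C7-C8 with a bond order of 1.53 and C7-C1 with a bond order of 1.25. The charges at the two ends of the breaking bond are, for the methylene carbon, -0.23 e on C1 at the reactant end of the path and -0.21 e on C1 at the transition state. As to the course of the path, along the path the bonds change in one stage.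

The question of height remains, and it needs its own convention: unless something else is named, an energy here is an electronic energy at ωB97M-V/def2-TZVP on geometries from B3LYP-D3(BJ)/def2-SVP in the gas phase, and a barrier is counted from the minimum at the reactant end of the path. The calculation gives a barrier of 8.7 kcal/mol in electronic energy above the minimum at the reactant end of the path at ωB97M-V/def2-TZVP//B3LYP-D3(BJ)/def2-SVP in the gas phase. Across the whole step it gives a reaction energy of -49.2 kcal/mol in electronic energy between the minima at the two ends of the path at ωB97M-V/def2-TZVP//B3LYP-D3(BJ)/def2-SVP in the gas phase.

The verdicts can now be taken item by item. On the energy, the blind forecast of 8.0 kcal/mol for the barrier in electronic energy above the minimum at the reactant end of the path at ωB97M-V/def2-TZVP//B3LYP-D3(BJ)/def2-SVP in the gas phase came out 0.7 kcal/mol too low, which counts as a hit. On the stretched ring bond, the blind forecast of 1.90 Å for C1-C8 at the transition state came out 0.11 Å too long, which counts as a hit. On the place of the saddle point along the path, the blind forecast that the transition state would be early holds: the transition state is early.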